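The starting molecule `C[N:5]([N:6](N)[CH:2](C)[NH2:8])[CH3:9]` is a chain of nitrogen atoms with a carbon branch. N5 stands at one end and carries two methyl groups, one of them C9. N6 is bonded to N5, to an amino group and to C2. C2 carries a methyl group, the amino nitrogen N8 and the hydrogen H2. H8 is one of the hydrogens on N8.

Which bonds does each path touch? Both paths give methane. In both, C9-N5 breaks and the methyl carbon C9 takes up a hydrogen. What differs is the source of that hydrogen and the fate of the remainder.

On path 2, written `C[N:5]([N:6](N)[CH:2](C)[NH2:8])[CH3:9]>>[H]/[N:8]=[CH:2]/C.C/[N:5]=[N:6]/N.[CH4:9]`, the hydrogen comes from the amino nitrogen. N8-H8 breaks, C9-H8 forms, and C2-N6 breaks as well. C2-N8 rises to a double bond and N6-N5 rises to a double bond. Three neutral molecules result: `[H]/N=C/C`, `C/N=N/N` and methane. The reacting atoms form a ring of six atoms at the transition state.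

On path 1, written `C[N:5]([N:6](N)[CH:2](C)N)[CH3:9]>>C[N-:5][N+:6](=[NH2+])[C-:2](C)N.[CH4:9]`, the hydrogen comes from carbon. C2-H2 breaks and C9-H2 forms. The remainder stays in one molecule, `C[N-:5][N+:6](=[NH2+])[C-:2](C)N`, drawn with formal charges on N5, on N6, on the amino nitrogen attached to N6 and on C2.

What would one expect from the structures alone? The forecaster reasoned that the carbon-hydrogen bond at C2 has no particular activation. It reasoned that the remainder of path 1 could not fall apart into neutral molecules, so that the transition state would have to carry separated charge. The amino group on C2 was thought to give a carbanion no support. For path 2 the forecaster pictured a cyclic flow of electrons, with a polar bond to hydrogen giving way and no charge expected to build up. The forecaster expected that path 2 would have the lower barrier by a wide margin.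

For the energies a convention is needed: unless something else is named, an energy here is an electronic energy at ωB97M-V/def2-TZVP on geometries from B3LYP-D3(BJ)/def2-SVP in the gas phase, and a barrier is counted from the minimum at the reactant end of the path. On the order of the two barriers, the blind forecast that path 2 would have the lower barrier does not hold: the barrier in electronic energy above the minimum at the reactant end of the path at ωB97M-V/def2-TZVP//B3LYP-D3(BJ)/def2-SVP in the gas phase on path 1, 78.1 kcal/mol, is lower than that on path 2, 84.5 kcal/mol. The blind forecast of 30.0 kcal/mol for the gap by which path 2 would lie below the other, both barriers taken in electronic energy above the minimum at the reactant end of the path at ωB97M-V/def2-TZVP//B3LYP-D3(BJ)/def2-SVP in the gas phase, came out 36.4 kcal/mol too large.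

The verdict on the fork is that path 1 is favoured over path 2, of the paths computed. Between the two, the barrier in electronic energy above the minimum at the reactant end of the path at ωB97M-V/def2-TZVP//B3LYP-D3(BJ)/def2-SVP in the gas phase of path 2 lies 6.4 kcal/mol above that of path 1.

What do the geometries' own energies show? Path 1 has a barrier of 70.5 kcal/mol in electronic energy above the minimum at the reactant end of the path at B3LYP-D3(BJ)/def2-SVP in the gas phase on path 1. Path 2 has a barrier of 72.3 kcal/mol in electronic energy above the minimum at the reactant end of the path at B3LYP-D3(BJ)/def2-SVP in the gas phase on path 2.

Where do the two paths end? In the calculation, the reaction energy in electronic energy between the minima at the two ends of the path at ωB97M-V/def2-TZVP//B3LYP-D3(BJ)/def2-SVP in the gas phase on path 1, 25.0 kcal/mol, is higher than that on path 2, 5.1 kcal/mol.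

How far have the bonds come at each saddle point? For what follows, charges are IAO charges and bond orders are Wiberg bond orders in the IAO basis, at B3LYP-D3(BJ)/def2-SVP. As to position, the transition state is central in both paths. In the calculation, the three forming and breaking bonds have made 46% of their change in bond order on average at the transition state of path 1, and at the transition state of path 1, C9-N5 is further along than C2-H2. The other saddle point is next: the four forming and breaking bonds have made 43% of their change in bond order on average at the transition state of path 2.

Which bonds of path 2 have moved furthest? For the two bonds to the moving hydrogen, at the transition state of path 2, N8-H8 and C9-H8 are about equally far along. Against the bonds between heavy atoms, at the transition state of path 2, N8-H8 is less advanced than C2-N6, and at the transition state of path 2, N8-H8 is less advanced than C9-N5.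

How evenly do the bonds change on each path? The computed bond orders say that the synchronicity at the transition state of path 2, 0.71, is smaller than that at the transition state of path 1, 0.82.

Where does the charge sit on the departing methyl group and its hydrogen? The saddle point of path 1 shows a charge of -0.51 e on C9 at the transition state of path 1 and a charge of 0.12 e on H2. That of path 2 shows a charge of -0.58 e on C9 at the transition state of path 2 and a charge of 0.23 e on H8.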